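`COC(C)=[C:8]=[O:9].C[C:1](F)=[C:2]=O`

Methoxy and methyl groups sit next to the reacting atom C8 in `COC(C)=[C:8]=[O:9]`, fluorine and methyl groups sit on the reacting atom C1 in `C[C:1](F)=[C:2]=O`, and the right-hand side of the step is `CO/C(C)=[C:8]1/[O:9][C:2](=O)[C@@:1]1(C)F`. As drawn, from left to right, this step is a [2+2] cycloaddition of two ketenes to a 4-alkylidene beta-lactone (the diketene type). C8 is the central carbon of the methoxy ketene and is double-bonded to O9. C2 is the central carbon of the fluorinated ketene, and C1 is the terminal carbon double-bonded to it. Every atom of both ketenes stands in the single product molecule, which contains a four-membered ring. Two bonds form: C1-C8 joins the terminal carbon of the fluorinated ketene to the central carbon of the methoxy ketene, and C2-O9 joins the central carbon of the fluorinated ketene to the oxygen of the methoxy ketene. C1-C2 drops to a single bond, and C8-O9 drops to a single bond. O9, a terminal atom in its ketene, becomes the ring oxygen between C8 and C2. C1 is a stereocentre in the product, drawn with one defined configuration, and its fluorine atom and methyl group stand on the ring. Geometries, harmonic frequencies and energies are all computed at B3LYP-D3(BJ)/def2-SVP in the gas phase; the class is one in which two molecules become one; both reaction energies are differences between the separate, relaxed molecules of the two sides, product side less reactant side. This step has an electronic reaction energy of -51.2 kcal/mol; with zero-point energy it stands at -47.4 kcal/mol: a correction of +3.8 kcal/mol. Zero-point energy is what vibrations hold even at absolute zero; two molecules end as one, so free motion has turned into further vibrations, and the product side holds more zero-point energy. Whatever the class, over 22,029 computed steps in which two molecules become one, the largest with 28 non-hydrogen atoms, the corrections have their median at +4.5 kcal/mol; +3.4 kcal/mol to +5.6 kcal/mol holds four in five; for a step whose class is not counted, that gives: electronic reaction energy plus 4.5 kcal/mol, margin 1.1 kcal/mol. That margin comes from the classes counted, most of them cycloadditions, and holds less often outside them. The 134 steps counted for this class have their median correction at +4.1 kcal/mol, and four in five of the corrections lie between +3.8 kcal/mol and +4.7 kcal/mol; the step told here stands at the lower end of that range. Knowing the class sharpens the estimate: add 4.1 kcal/mol to the electronic reaction energy of a further step to reach the one with zero-point energy, margin 0.6 kcal/mol, as far as that range reaches from the median; it is the correction's spread that the margin measures: how accurate the reaction energy is at this level is another matter. On this step the coarser rule gives -46.7 kcal/mol against -47.4 kcal/mol computed: 0.7 kcal/mol apart, inside the coarser rule's margin of 1.1 kcal/mol. The class's rule yields -51.2 kcal/mol plus 4.1 kcal/mol, that is -47.1 kcal/mol, and leaves 0.3 kcal/mol to the computed -47.4 kcal/mol: inside the class's margin of 0.6 kcal/mol; on this step the class's rule is the closer of the two.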